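I start from the drawing: `CC(=O)OC[C:1](=[O:5])[N-:8][N+:2]#[C:3]c1ccccc1>>CC(=O)OC[c:1]1[o:5][c:3](-c2ccccc2)[n:2][n:8]1`.

The bond to make is C3-O5, and it closes the ring. No bond breaks. C1-O5 drops to a single bond. N8-C1 rises to a double bond. C3-N2 goes from triple to double in the drawing. I check the atoms once. C3 carries the phenyl group and N2 carries the positive charge. N8 carries the negative charge and joins C1. C1 holds O5 and the methylene of the ester side chain. The product is a five-membered ring with two carbons, two nitrogens and one oxygen.

As drawn, from left to right, this step is a ring closure of an N-acyl nitrile imine to a 1,3,4-oxadiazole.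

Three questions now. How high is the saddle point? How far does that height depend on the kind of energy I quote? How far does it depend on the method? I take them in that order.

I need a convention before any number: barriers are counted from the reactant at its lowest located minimum; unless something else is named they are given in electronic energy, in the gas phase, at ωB97M-V/def2-TZVP//B3LYP-D3(BJ)/def2-SVP. For this ring closure, the calculation arrives at a barrier in electronic energy above the reactant at its lowest located minimum at ωB97M-V/def2-TZVP//B3LYP-D3(BJ)/def2-SVP in the gas phase that comes to 5.6 kcal/mol.

I keep the same saddle point and change the kind of energy. Zero-point energy is the energy of vibration that a molecule keeps even in its ground state. With that term, I have a barrier in electronic energy with zero-point energy above the reactant at its lowest located minimum at ωB97M-V/def2-TZVP//B3LYP-D3(BJ)/def2-SVP in the gas phase that comes to 5.2 kcal/mol.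

Enthalpy is the next kind, and here I find a barrier in enthalpy above the reactant at its lowest located minimum at ωB97M-V/def2-TZVP//B3LYP-D3(BJ)/def2-SVP in the gas phase that comes to 4.6 kcal/mol.

Then free energy, harmonic treatment, where I write down a barrier in free energy (harmonic, 1 atm) above the reactant at its lowest located minimum at ωB97M-V/def2-TZVP//B3LYP-D3(BJ)/def2-SVP in the gas phase that comes to 6.7 kcal/mol.

Next I treat the low modes differently and note a barrier in free energy (low modes after Grimme, 1 atm) above the reactant at its lowest located minimum at ωB97M-V/def2-TZVP//B3LYP-D3(BJ)/def2-SVP in the gas phase that comes to 6.2 kcal/mol.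

Now the standard state. The harmonic route carries a barrier in free energy (harmonic, 1 M) above the reactant at its lowest located minimum at ωB97M-V/def2-TZVP//B3LYP-D3(BJ)/def2-SVP in the gas phase that comes to 6.7 kcal/mol.

The route with treated low modes carries a barrier in free energy (low modes after Grimme, 1 M) above the reactant at its lowest located minimum at ωB97M-V/def2-TZVP//B3LYP-D3(BJ)/def2-SVP in the gas phase that comes to 6.2 kcal/mol.

That settles the second question, so I move to the third. I hold the geometries and change the method.

On the geometries optimised at B3LYP-D3(BJ)/def2-SVP, the saddle point's and those of the minima on both sides, the barrier in electronic energy above the reactant at its lowest located minimum in the gas phase comes to 7.1 kcal/mol at B3LYP-D3(BJ)/def2-SVP, 7.0 kcal/mol at B3LYP-D3(BJ)/def2-TZVP, 8.4 kcal/mol at M06-2X/6-311+G(d,p), 7.5 kcal/mol at PBE0-D3(BJ)/def2-SVP and 5.6 kcal/mol at ωB97M-V/def2-TZVP.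

I take the methods one at a time.

Set against B3LYP-D3(BJ)/def2-SVP, B3LYP-D3(BJ)/def2-TZVP//B3LYP-D3(BJ)/def2-SVP moves the barrier, counted from the reactant at its lowest located minimum, by 0.1 kcal/mol, which counts as about the same, both in electronic energy in the gas phase.

Set against B3LYP-D3(BJ)/def2-SVP, M06-2X/6-311+G(d,p)//B3LYP-D3(BJ)/def2-SVP raises the barrier, counted from the reactant at its lowest located minimum, by 1.2 kcal/mol, both in electronic energy in the gas phase.

Set against B3LYP-D3(BJ)/def2-SVP, PBE0-D3(BJ)/def2-SVP//B3LYP-D3(BJ)/def2-SVP moves the barrier, counted from the reactant at its lowest located minimum, by 0.4 kcal/mol, which counts as about the same, both in electronic energy in the gas phase.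

One thing remains: where the step leads.

The step shows a reaction energy in electronic energy between the minima at the two ends of the path at B3LYP-D3(BJ)/def2-SVP in the gas phase that comes to -29.5 kcal/mol.

The step shows a reaction energy in electronic energy between the minima at the two ends of the path at ωB97M-V/def2-TZVP//B3LYP-D3(BJ)/def2-SVP in the gas phase that comes to -38.5 kcal/mol.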